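Faced with `C(c1ccc(-n2cccc2/[CH:1]=[N:7]/c2ccc(cc2)F)cc1)(F)(F)F.[OH:5][C:9](=O)[C@H]1[N:6]([C:3]2CCOC[CH:10]=2)CCC1>>c1(F)ccc(cc1)[NH:7][C@@H:1](c1cccn1-c1ccc(C(F)(F)F)cc1)[C@H:10]1COCC/[C:3]1=[N+:6]1\CCC[C@H]1[C:9]([O-:5])=O`, the forecaster reasoned that the acid group would hand H5 to N7 while C10 attacked C1.

The change drawn is an addition of a proline enamine to an imine.

The substrate is an imine, with C1 double-bonded to N7. The pyranone proline enamine carries the C3-C10 double bond on N6, and its acid group carries H5 on O5. C1-C10 and N7-H5 form, and H5-O5 breaks. In the drawn product, C3-C10 becomes single, N6-C3 turns into a double bond, and N7-C1 becomes a single bond.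

The forecaster expected H5 to move along with the new carbon-carbon bond. It reasoned that negative charge would build on N7 as C10 neared C1, and that this would pull H5 across. The forecaster expected H5 to sit closer to O5 at the saddle, with H5-O5 clearly stretched. It judged full transfer to N7 unlikely because the N-aryl imine seemed only moderately basic.

The forecaster argued that the pyrrole on C1 would make the imine a weaker electrophile. It concluded that a very early approach of C10 to C1 was unlikely.

On the energy, the forecaster reasoned that the acid would activate the imine strongly, so the electronic barrier should be small. It expected a free-energy price for bringing two large molecules together, and it reasoned that a zwitterion-like structure would add a further cost.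

OrbMol v2 (a neural network potential) gave both geometries and energies.

Gas-phase free energy (low modes after Grimme, 298 K, 1 atm) is meant, measured from the isolated molecules, where nothing else is named.

Energy comes first. This step carries a reaction energy of 13.2 kcal/mol between the isolated, relaxed molecules of the two sides. The climb comes out as a 28.8 kcal/mol barrier. The blind forecast of 20.0 kcal/mol for the barrier ended up 8.8 kcal/mol too low. The path started from a single starting conformer.

Now the bonds. GFN2-xTB gave the bond orders, of Wiberg's kind. Among the bonds made or broken stand a C1-C10 bond order of 0.30 at the saddle, an N7-H5 bond order of 0.80 and an H5-O5 bond order of 0.09. On the enamine side stand a C3-C10 bond order of 1.38 and an N6-C3 bond order of 1.37. The imine and the acid group show an N7-C1 bond order of 1.34 and an O5-C9 bond order of 1.43.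

Next come the lengths. The new carbon-carbon bond comes to C1-C10 at 1.58 Å in the path's last minimum. The forming contact shows a C1-C10 separation of 2.28 Å at the transition state. The guess of 2.05 Å for C1-C10 came out 0.23 Å too short.

That leaves the proton. O5 holds H5 with an H5-O5 distance of 0.98 Å at the reactant end of the path. The new N-H bond comes in with an N7-H5 length of 1.02 Å in the path's last minimum. The proton's two contacts come to N7-H5 at 1.05 Å in the transition structure and H5-O5 at 1.64 Å at the saddle point. The guess of 1.28 Å for H5-O5 came out 0.36 Å too short. The potential approximates ωB97M-V/def2-TZVPD. The energy of the saddle point was lowered by three tenths of a kcal/mol, to agree with DFT on like steps.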